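Exam question: how does the reaction `C=CC[N:6]=[N+:9]=[N-:3].Fc1cccc([C:4]#[CH:1])c1>>C=CC[n:6]1[n:9][n:3][c:4](-c2cccc(F)c2)[cH:1]1` run along its path, and where does its transition state lie?

As drawn, from left to right, this step is a 1,3-dipolar cycloaddition of an azide to an alkyne.

The answer starts at the reactant end, where two separate molecules stand. One of them, `C=CC[N:6]=[N+:9]=[N-:3]`, carries a chain of three nitrogen atoms. N6 holds the allyl group and is drawn with a double bond to N9. N9, in the middle, bears the formal positive charge and is drawn with a double bond to N3. N3, at the end of the chain, bears the formal negative charge. The other molecule, `Fc1cccc([C:4]#[CH:1])c1`, carries a triple bond between C1 and C4. C1 is the end carbon and holds the hydrogen, and C4 holds the benzene ring with its fluorine.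

Comparing the two sides of the drawing, two bonds must form: N6-C1 and N3-C4. N6 and N3 are the ends of the nitrogen chain, and C1 and C4 are the ends of the triple bond. In the product, `C=CC[n:6]1[n:9][n:3][c:4](-c2cccc(F)c2)[cH:1]1`, a five-membered ring stands, and its bonds run from N6 to N9, N9 to N3, N3 to C4, C4 to C1 and C1 back to N6. The carbon with the hydrogen therefore sits next to the nitrogen with the allyl group. The double bond of the allyl group is drawn alike on both sides, and no hydrogen moves from one molecule to the other.

What remains to follow is the energy and the bonding along the path. The level is B3LYP-D3(BJ)/def2-SVP in the gas phase and the energies are given in electronic energy, unless something else is named; a barrier is counted from the complex of the two partners. Bond orders are Wiberg bond orders in the IAO basis.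

The atoms to look at are N6 and C1 on one side, N3 and C4 on the other. For these two pairs, once 1% of the stretch of the path in which the bonds change lies behind, the electronic energy at B3LYP-D3(BJ)/def2-SVP in the gas phase has come to 13.7 kcal/mol above the complex of the two partners; N6-C1 measures 2.43 Å (bond order 0.08), N3-C4 measures 2.61 Å (0.06).

Where does the transition state lie? The transition state is reached at 30% of the stretch of the path in which the bonds change.

How high does it stand? The climb to it comes out as a 19.6 kcal/mol barrier at B3LYP-D3(BJ)/def2-SVP in the gas phase, in electronic energy, above the complex of the two partners, with a 23.5 kcal/mol barrier at ωB97M-V/def2-TZVP//B3LYP-D3(BJ)/def2-SVP in the gas phase, in electronic energy, above the complex of the two partners right beside it.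

Is this transition state early or late? Early or late is judged here by the bond orders: on average the two forming bonds have come 21% of their way at the transition state (early under 40%, late over 60%), which makes it early; the place on the way, in per cent of the stretch, is a second measure.

The path runs in one stage.

For N6, C1, N3 and C4 once more, once 97% of the stretch of the path in which the bonds change lies behind, the electronic energy at B3LYP-D3(BJ)/def2-SVP in the gas phase has come to 50.5 kcal/mol below the complex of the two partners; N6-C1 measures 1.43 Å (bond order 1.19), N3-C4 measures 1.47 Å (1.19).

The path goes on beyond the point at 97% of that stretch: the energy there is still 20.4 kcal/mol above the minimum at the product end of the path. The step as a whole has a reaction energy of -70.9 kcal/mol at B3LYP-D3(BJ)/def2-SVP in the gas phase, in electronic energy, between the minima at the two ends of the path.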